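`CC(C)(C)[C:3]([SiH:7](C)C)=[O:6]`

A tert-butyl group sits on C3, and two methyl groups and a hydrogen sit on Si7, in the reaction as drawn, `CC(C)(C)[C:3]([SiH:7](C)C)=[O:6]>>CC(C)(C)[C:3][O:6][SiH:7](C)C`. As drawn, from left to right, this step is a 1,2-shift of silicon from carbon to oxygen in an acylsilane. What do you have on the left? A carbonyl compound: C3 is double-bonded to O6, and the silicon atom Si7 is bonded directly to C3. And on the right? A carbene with a silyl ether link: C3 has two bonded partners, the tert-butyl group and O6, and O6 bridges C3 and Si7. Which bond is new on the product side? Si7-O6 forms. Which bond is gone? Si7-C3 breaks. What happens between C3 and O6? C3-O6 drops to a single bond. Count the partners at each reacting atom, and you find three at C3 on the left and two on the right, one at O6 on the left and two on the right. Both molecules are drawn neutral, and each side holds one molecule. In this class one molecule becomes another; geometries, harmonic frequencies and energies are all computed at B3LYP-D3(BJ)/def2-SVP in the gas phase; both reaction energies are taken between the reactant and the product, each at its lowest located minimum, the reactant side's energy being taken off the product side's. This step has an electronic reaction energy of 32.6 kcal/mol; with zero-point energy it stands at 31.8 kcal/mol: a correction of -0.8 kcal/mol. Every vibration keeps some energy even at absolute zero, its zero-point energy; as many molecules leave as entered, and what changes is how stiff the vibrations are. For the 14,077 computed steps of whatever class in which one molecule becomes another, the largest with 26 non-hydrogen atoms, the median correction is 0.0 kcal/mol, four in five from -0.9 kcal/mol to +1.8 kcal/mol; so a step of no known class is estimated by its electronic reaction energy unchanged, with 1.8 kcal/mol as the margin. Narrowed to this class (105 counted steps) the median correction is -0.7 kcal/mol and four in five fall between -0.9 kcal/mol and -0.3 kcal/mol; this step's own correction lies inside that range. The reaction energy with zero-point energy of a further step of this class is estimated by its electronic reaction energy less 0.7 kcal/mol, the margin being 0.4 kcal/mol (how far that range reaches from its median); it is the correction's spread that the margin measures: how accurate the reaction energy is at this level is another matter. Worked on this step, the rule by the count of molecules keeps 32.6 kcal/mol; computed: 31.8 kcal/mol; 0.8 kcal/mol apart, inside the count's margin of 1.8 kcal/mol. Worked with the class's median, 32.6 kcal/mol less 0.7 kcal/mol comes to 31.9 kcal/mol, 0.1 kcal/mol from the computed 31.8 kcal/mol, inside the class's margin of 0.4 kcal/mol; the nearer estimate is the class's.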